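I start with the drawing. The step as drawn is `C[Si](C)(C)c1cccc[c:6]1-[c:1]1[n:3][o:4][c:9](=O)[o:8]1>>C[Si](C)(C)c1cccc[c:6]1[N:3]=[C:1]=[O:8].O=[C:9]=[O:4]`. C6 is an aromatic carbon, and it carries the heterocycle through C1. The ring carbon next to C6 bears the trimethylsilyl group. The heterocycle is five-membered. Its atoms run C1, N3, O4, C9, O8, and C9 bears a carbonyl oxygen outside the ring. As drawn, from left to right, this step is a loss of carbon dioxide from a dioxazolone to an isocyanate (the Lossen type).

Now I list the changes. C6-N3 forms. C6-C1 breaks, N3-O4 breaks, and C9-O8 breaks. C1-O8 rises to a double bond, and so does O4-C9. In the product, C6 sits on N3, N3 on C1, and C1 on O8. O4 and C9 leave as carbon dioxide.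

How high is the saddle point of this step? And how far does that number differ from level to level? I take the saddle point and the minima on both sides as optimised at B3LYP-D3(BJ)/def2-SVP in gas phase. Every other level is a single point on those geometries.

Barriers are counted from the reactant at its lowest located minimum; unless something else is named they are given in electronic energy, in the gas phase, at B3LYP-D3(BJ)/def2-SVP. I begin with the geometry's own level, where the calculation gives a barrier of 37.7 kcal/mol in electronic energy above the reactant at its lowest located minimum at B3LYP-D3(BJ)/def2-SVP in the gas phase. For the whole step I note a -43.9 kcal/mol reaction energy in electronic energy between the separate, relaxed molecules of the two sides at B3LYP-D3(BJ)/def2-SVP in the gas phase.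

What comes with another basis set? I keep the functional and swap the basis set. The saddle point now stands at a barrier of 33.7 kcal/mol in electronic energy above the reactant at its lowest located minimum at B3LYP-D3(BJ)/def2-TZVP//B3LYP-D3(BJ)/def2-SVP in the gas phase. The whole step carries a -48.2 kcal/mol reaction energy in electronic energy between the separate, relaxed molecules of the two sides at B3LYP-D3(BJ)/def2-TZVP//B3LYP-D3(BJ)/def2-SVP in the gas phase. Set against B3LYP-D3(BJ)/def2-SVP, B3LYP-D3(BJ)/def2-TZVP//B3LYP-D3(BJ)/def2-SVP lowers the barrier, counted from the reactant at its lowest located minimum, by 4.0 kcal/mol, both in electronic energy in the gas phase.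

What comes with another functional? I return to the original basis set and swap the functional. I get a barrier of 45.3 kcal/mol in electronic energy above the reactant at its lowest located minimum at PBE0-D3(BJ)/def2-SVP//B3LYP-D3(BJ)/def2-SVP in the gas phase. The whole step comes out with a -38.7 kcal/mol reaction energy in electronic energy between the separate, relaxed molecules of the two sides at PBE0-D3(BJ)/def2-SVP//B3LYP-D3(BJ)/def2-SVP in the gas phase. Set against B3LYP-D3(BJ)/def2-SVP, PBE0-D3(BJ)/def2-SVP//B3LYP-D3(BJ)/def2-SVP raises the barrier, counted from the reactant at its lowest located minimum, by 7.6 kcal/mol, both in electronic energy in the gas phase.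

Next I take one functional with two basis sets, starting with M06-2X/6-31G(d). Here I find a barrier of 48.8 kcal/mol in electronic energy above the reactant at its lowest located minimum at M06-2X/6-31G(d)//B3LYP-D3(BJ)/def2-SVP in the gas phase. For the whole step I write down a -35.0 kcal/mol reaction energy in electronic energy between the separate, relaxed molecules of the two sides at M06-2X/6-31G(d)//B3LYP-D3(BJ)/def2-SVP in the gas phase. Set against B3LYP-D3(BJ)/def2-SVP, M06-2X/6-31G(d)//B3LYP-D3(BJ)/def2-SVP raises the barrier, counted from the reactant at its lowest located minimum, by 11.1 kcal/mol, both in electronic energy in the gas phase.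

I move on to M06-2X/6-311+G(d,p). On those geometries I obtain a barrier of 43.4 kcal/mol in electronic energy above the reactant at its lowest located minimum at M06-2X/6-311+G(d,p)//B3LYP-D3(BJ)/def2-SVP in the gas phase. Beside it stands a -44.5 kcal/mol reaction energy in electronic energy between the separate, relaxed molecules of the two sides at M06-2X/6-311+G(d,p)//B3LYP-D3(BJ)/def2-SVP in the gas phase. Set against B3LYP-D3(BJ)/def2-SVP, M06-2X/6-311+G(d,p)//B3LYP-D3(BJ)/def2-SVP raises the barrier, counted from the reactant at its lowest located minimum, by 5.7 kcal/mol, both in electronic energy in the gas phase.

One level remains, ωB97X-D/def2-TZVP. I read off a barrier of 42.1 kcal/mol in electronic energy above the reactant at its lowest located minimum at ωB97X-D/def2-TZVP//B3LYP-D3(BJ)/def2-SVP in the gas phase. With it goes a -46.0 kcal/mol reaction energy in electronic energy between the separate, relaxed molecules of the two sides at ωB97X-D/def2-TZVP//B3LYP-D3(BJ)/def2-SVP in the gas phase. Set against B3LYP-D3(BJ)/def2-SVP, ωB97X-D/def2-TZVP//B3LYP-D3(BJ)/def2-SVP raises the barrier, counted from the reactant at its lowest located minimum, by 4.4 kcal/mol, both in electronic energy in the gas phase.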